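`CS(=O)(=O)[N:3]=[N+:2]=[N-:4].CN(C)[C:5]#[C:6]C`

Two bonds have to be made, N3-C5 and N4-C6, and the drawing breaks no bond outright: `CS(=O)(=O)[N:3]=[N+:2]=[N-:4].CN(C)[C:5]#[C:6]C>>CN(C)[c:5]1[n:3](S(C)(=O)=O)[n:2][n:4][c:6]1C`. As drawn, from left to right, this step is a 1,3-dipolar cycloaddition of an azide to an alkyne.

I read a scheme like this atoms first. On the left stands the azide, a chain of three nitrogens: N3 carries the methylsulfonyl group, N2 in the middle has the formal positive charge, and N4 at the free end has the formal negative charge. In the alkyne, C5 carries the dimethylamino group, C6 carries a methyl group, and a triple bond joins the two. So N3, with its sulfonyl group, has to join C5, with its amino group, and N4 has to join C6. The azide chain stays in one piece, N3 to N2 to N4. The drawn product carries a five-membered ring of three nitrogens and two carbons. In that ring the sulfonyl and dimethylamino groups stand on neighbouring atoms. The formal charges on N2 and N4 are gone there.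

The drawing says which atoms meet and stops there; the timing and the energy have to come from the calculation. For a chemist planning this step, two things count: how high the climb is and in what order the two new bonds come.

The setting, unless another is named: electronic energy, B3LYP-D3(BJ)/def2-SVP, the gas phase, with a barrier measured from the complex of the two partners. The charges are IAO charges and the bond orders are of Wiberg's kind, in the IAO basis.

To see where the atoms stand, take N3-C5 and N4-C6. The point at 1% of the stretch of the path in which the bonds change has an electronic energy at B3LYP-D3(BJ)/def2-SVP in the gas phase of 6.7 kcal/mol above the complex of the two partners, with 2.90 Å for N3-C5 (bond order 0.03), 2.46 Å for N4-C6 (0.11).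

Where does the transition state lie? The transition state is reached at 15% of the stretch of the path in which the bonds change. The calculation gives a barrier of 8.5 kcal/mol at B3LYP-D3(BJ)/def2-SVP in the gas phase, in electronic energy, above the complex of the two partners. Beside it stands a barrier of 12.9 kcal/mol at ωB97M-V/def2-TZVP//B3LYP-D3(BJ)/def2-SVP in the gas phase, in electronic energy, above the complex of the two partners.

How far have the bonds come there on average? Judged by how far the bond changes have come at the transition state, 15% on average (under 40% early, over 60% late), the transition state is early; the per cent of the stretch says where it lies on the way, which is another measure. Which of the two new bonds has come further there? N4-C6 is further along than N3-C5 at the transition state.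

Do N3-C5 and N4-C6 change together, or one after the other? Along the path N4-C6 changes before N3-C5. Each new bond can be timed on its own. N4-C6 has made half of its change by 30% of the stretch of the path in which the bonds change, and N3-C5 has made half of its change by 77% of that stretch. The path has a single stage.

The atoms to watch next are N3 and C5. The point at 51% of the stretch of the path in which the bonds change has an electronic energy at B3LYP-D3(BJ)/def2-SVP in the gas phase of 6.3 kcal/mol below the complex of the two partners, with 2.41 Å for N3-C5 (bond order 0.21), 1.43 Å for N4-C6 (1.07).

At 51% of that stretch the path is not yet at its end: the energy there lies 53.2 kcal/mol above the minimum at the product end of the path. The step has a -59.5 kcal/mol reaction energy at B3LYP-D3(BJ)/def2-SVP in the gas phase, in electronic energy, between the minima at the two ends of the path.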